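`c1ccc([N+:7](=[CH2:6])[O-:9])cc1.FC(F)(F)C(F)(F)[CH:1]=[CH2:4]`

Let us begin at the board with what sits on the reacting atoms. N7 carries the phenyl ring and O9, and it is joined to the methylene end C6. On the alkene, C1 bears the pentafluoroethyl group and one hydrogen, while C4 is a bare methylene end. We write the step out: `c1ccc([N+:7](=[CH2:6])[O-:9])cc1.FC(F)(F)C(F)(F)[CH:1]=[CH2:4]>>FC(F)(F)C(F)(F)[C@H:1]1[O:9][N:7](c2ccccc2)[CH2:6][CH2:4]1`. The step drawn here, read from left to right, is a 1,3-dipolar cycloaddition of a nitrone to an alkene. In the drawing C6-C4 forms and O9-C1 forms, which closes a ring of five atoms. C6-N7 drops to a single bond, and C4-C1 drops to a single bond.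

What should we make of the groups? The forecaster reasoned that the pentafluoroethyl group would lower the alkene orbital energies and make the alkene a good partner for the nitrone. It thought the effect should be inductive and so the lowering should stay modest. It argued that conjugation of the phenyl group with the dipole should stabilise the reactant and keep the barrier from dropping too far. For the whole step the forecaster reasoned that exchanging pi bonds for single bonds should release energy. It thought the weak nitrogen-oxygen single bond of the product and the lost conjugation with the phenyl ring should hold that release back.

Now we need a convention for the numbers: unless the sentence names something else, read every energy as electronic energy at ωB97M-V/def2-TZVP on geometries from B3LYP-D3(BJ)/def2-SVP in the gas phase and every barrier as measured from the separated molecules. The path computed for this step runs through the endo saddle point. The calculation arrives at a 9.2 kcal/mol barrier in electronic energy above the separated molecules at ωB97M-V/def2-TZVP//B3LYP-D3(BJ)/def2-SVP in the gas phase. The blind forecast of 14.0 kcal/mol for the barrier in electronic energy above the separated molecules at ωB97M-V/def2-TZVP//B3LYP-D3(BJ)/def2-SVP in the gas phase proved 4.8 kcal/mol too high.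

Let us walk along the kinds of energy, starting from that bare electronic value. The first stop on our line is a 10.7 kcal/mol barrier in electronic energy with zero-point energy above the separated molecules at ωB97M-V/def2-TZVP//B3LYP-D3(BJ)/def2-SVP in the gas phase. Next on the board we write a 10.1 kcal/mol barrier in enthalpy above the separated molecules at ωB97M-V/def2-TZVP//B3LYP-D3(BJ)/def2-SVP in the gas phase. Free energy brings a 24.1 kcal/mol barrier in free energy (harmonic, 1 atm) above the separated molecules at ωB97M-V/def2-TZVP//B3LYP-D3(BJ)/def2-SVP in the gas phase. At B3LYP-D3(BJ)/def2-SVP in the gas phase, free energy (harmonic, 1 atm) in place of electronic energy raises the barrier, counted from the separated molecules, by 14.9 kcal/mol. A second treatment of the low modes gives a 25.1 kcal/mol barrier in free energy (low modes after Grimme, 1 atm) above the separated molecules at ωB97M-V/def2-TZVP//B3LYP-D3(BJ)/def2-SVP in the gas phase. A standard state is the reference pressure or concentration at which every species is taken when its free energy is stated. With the standard state changed, we read a 22.2 kcal/mol barrier in free energy (harmonic, 1 M) above the separated molecules at ωB97M-V/def2-TZVP//B3LYP-D3(BJ)/def2-SVP in the gas phase and a 23.2 kcal/mol barrier in free energy (low modes after Grimme, 1 M) above the separated molecules at ωB97M-V/def2-TZVP//B3LYP-D3(BJ)/def2-SVP in the gas phase.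

So far we have counted from the separated molecules. The two partners also form a complex, and that minimum is a starting point of its own. From there the calculation has a 13.9 kcal/mol barrier in electronic energy above the complex of the two partners at ωB97M-V/def2-TZVP//B3LYP-D3(BJ)/def2-SVP in the gas phase. The same saddle point also carries a 17.6 kcal/mol barrier in free energy (harmonic, 1 atm) above the complex of the two partners at ωB97M-V/def2-TZVP//B3LYP-D3(BJ)/def2-SVP in the gas phase. Counted from the complex of the two partners the barrier in electronic energy at B3LYP-D3(BJ)/def2-SVP in the gas phase is 7.2 kcal/mol higher than counted from the separated molecules. Keep basis-set superposition in mind: with a double-zeta basis, partners that sit close use each other's basis functions, so the complex and the saddle point both come out a few kcal/mol too low relative to the separated molecules.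

Where does the step lead? The path ends at `FC(F)(F)C(F)(F)[C@@H]1CCN(c2ccccc2)O1`. The step has a reaction energy of -34.2 kcal/mol in electronic energy between the minima at the two ends of the path at ωB97M-V/def2-TZVP//B3LYP-D3(BJ)/def2-SVP in the gas phase. We also note a reaction energy of -31.4 kcal/mol in electronic energy between the minima at the two ends of the path at B3LYP-D3(BJ)/def2-SVP in the gas phase. The calculation adds a reaction energy of -38.9 kcal/mol in electronic energy between the separate, relaxed molecules of the two sides at ωB97M-V/def2-TZVP//B3LYP-D3(BJ)/def2-SVP in the gas phase. The blind forecast of -21.0 kcal/mol for the reaction energy in electronic energy between the separate, relaxed molecules of the two sides at ωB97M-V/def2-TZVP//B3LYP-D3(BJ)/def2-SVP in the gas phase proved 17.9 kcal/mol too high.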